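`CO[C:3](C)=[C:9]=O.COCC[CH:1]=[O:4]>>COCC[C@H:1]1[C@@:3](C)(OC)[C:9](=O)[O:4]1`

`CO[C:3](C)=[C:9]=O.FC[CH:1]=[O:4]>>CO[C@:3]1(C)[C:9](=O)[O:4][C@@H:1]1CF`

Each of the two reactions drawn here, read from left to right, is a [2+2] cycloaddition of a ketene with a carbonyl compound to a beta-lactone.

The ketene is identical in the methoxymethyl member and the fluoro member: C3 carries a methoxy group and a methyl group and is double-bonded to C9, and C9 is double-bonded to its own oxygen, which stays a carbonyl oxygen in the product. The partner in each member is an aldehyde, with C1 as its carbonyl carbon, one hydrogen on C1, and O4 as its carbonyl oxygen. Bond changes, the same in both: C3-C1 forms, C9-O4 forms, C3-C9 drops to a single bond, and C1-O4 drops to a single bond. What differs sits on the aldehyde. In both members C1 bears a methylene carbon, and that carbon carries the changed group: a methoxymethyl group in the methoxymethyl member, a fluorine atom in the fluoro member. So the changed group stands next to a reacting atom, on the carbon attached to C1, and that carbon keeps the same bonds from left to right. Each product is a beta-lactone, whose ring has four members: three carbons and one oxygen. In it, C3 holds the methoxy and methyl groups, C9 is the lactone carbonyl carbon, and C1 holds the hydrogen and the chain with the changed group.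

A gap is called only where it is larger than 1.0 kcal/mol; either member's barrier starts from the separated molecules; the energies at both levels rest on the geometries optimised at B3LYP-D3(BJ)/def2-SVP; the kind of energy and the medium stay the same throughout: electronic energy, in the gas phase.

At B3LYP-D3(BJ)/def2-SVP one finds a barrier of 14.4 kcal/mol for the methoxymethyl member and of 13.1 kcal/mol for the fluoro member; the gap is 1.3 kcal/mol, and the lower barrier is the fluoro member's.

At B3LYP-D3(BJ)/def2-TZVP the calculation gives 19.0 kcal/mol for the methoxymethyl member and 18.2 kcal/mol for the fluoro member: the two lie 0.8 kcal/mol apart, too close to call.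

From B3LYP-D3(BJ)/def2-SVP to B3LYP-D3(BJ)/def2-TZVP the methoxymethyl member's barrier moves by +4.6 kcal/mol and the fluoro member's by +5.1 kcal/mol; the fluoro member's barrier less the methoxymethyl member's makes a gap of -1.3 kcal/mol before the change and of -0.8 kcal/mol after, a move of 0.5 kcal/mol.

For the 461 pairs counted in this class, which 357 reactions make up, by size, the median move is 2.8 kcal/mol for a barrier and 0.4 kcal/mol for a gap, and eight gaps of ten move by 0.8 kcal/mol or less; the order that is called at B3LYP-D3(BJ)/def2-SVP, in 338 pairs, stands at B3LYP-D3(BJ)/def2-TZVP in 323, is turned round in none and is too close to call in 15; this pair is among those counted.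

When a further pair of the class is taken up, the gap at B3LYP-D3(BJ)/def2-SVP stands for the gap at B3LYP-D3(BJ)/def2-TZVP, give or take 0.8 kcal/mol in eight cases of ten; the barriers themselves move at least twice as far: 2.8 kcal/mol in the median against 0.4 kcal/mol; these numbers are on the change of level alone, not on how true either level is.

With 0.5 kcal/mol, the move of this pair's gap lies within the 0.8 kcal/mol that eight of ten keep; the fluoro member has the lower barrier at B3LYP-D3(BJ)/def2-SVP; at B3LYP-D3(BJ)/def2-TZVP the two are too close to call.

How often such an estimate holds was counted on some computed cases of the class; for further cases it may hold less often.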